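`CO[C:2](C)=[C:3]=O.FC[CH:1]=[O:6]>>CO[C@@:2]1(C)[C:3](=O)[O:6][C@@H:1]1CF`

`CC(C)[C:2](C)=[C:3]=O.FC[CH:1]=[O:6]>>CC(C)[C@@:2]1(C)[C:3](=O)[O:6][C@@H:1]1CF`

Taken from left to right as drawn, the one reaction is a [2+2] cycloaddition of a ketene with a carbonyl compound to a beta-lactone and so is the other.

Both reactions share the same aldehyde and the same ketene skeleton. On the left-hand side of each stand two molecules: the aldehyde, whose carbonyl carbon C1 carries a hydrogen and a fluoromethyl group and is doubly bonded to O6, and a ketene, in which C2 bears a methyl group and is doubly bonded to C3, and C3 is doubly bonded to a terminal oxygen. On the right-hand side stands one molecule, a beta-lactone with a four-membered ring. Its ring runs from C1 to C2, from C2 to C3, from C3 to O6 and from O6 back to C1, and C3 carries a carbonyl oxygen. Two bonds form: C2-C1 and C3-O6. The C2-C3 double bond drops to a single bond, and the C1-O6 double bond drops to a single bond. The one group that differs stands on C2: a methoxy group, attached through its oxygen, in the methoxy member, and an isopropyl group, attached through a carbon, in the isopropyl member. On both sides of each reaction this group sits directly on C2, an atom whose bonds change: on the ketene carbon at the left, on a ring carbon bonded to C1 and C3 at the right.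

Either member's reaction energy is a difference between the separate, relaxed molecules of the two sides: right-hand side less left-hand side; lower means further towards the negative; at 1.0 kcal/mol or less apart, two reaction energies are too close to call; the level B3LYP-D3(BJ)/def2-SVP and the gas phase are common to the four reaction energies; reactants and products keep the structures optimised at B3LYP-D3(BJ)/def2-SVP, where their harmonic frequencies are computed as well; free energy is meant at 298.15 K, with each molecule as an ideal gas at 1 atm; both reactions join two molecules into one; the entropy lost with the free motion of two molecules enters only the free energy, with a plus sign. The reaction energies in electronic energy are -43.6 kcal/mol (the methoxy member) and -38.0 kcal/mol (the isopropyl member), so that the methoxy member lies 5.6 kcal/mol lower. Taken in free energy, the reaction energy is -24.4 kcal/mol in the methoxy member's case and -18.4 kcal/mol in the isopropyl member's; the methoxy member's reaction energy is the lower of the two, by 6.0 kcal/mol. The difference, the isopropyl member's reaction energy less the methoxy member's, is what a formal exchange would cost or give: the isopropyl member's reaction forwards together with the methoxy member's backwards. On going from electronic energy to free energy the reaction energy of the methoxy member shifts by +19.2 kcal/mol, the one of the isopropyl member by +19.6 kcal/mol; that takes the difference from +5.6 kcal/mol to +6.0 kcal/mol: a change of 0.4 kcal/mol. In this class, where 461 pairs of 357 reactions are counted, a pair's difference changes by a median of 0.3 kcal/mol, against 18.1 kcal/mol for a reaction energy alone, both as sizes; in eight pairs out of ten the change is 0.7 kcal/mol or less; 393 pairs can be ranked in electronic energy, and in free energy the ranking is unchanged in 378, reversed in none and lost, as too close, in 15; that count includes this pair. Looking ahead to the next pair of this class, take the difference in free energy to be its value in electronic energy: within 0.7 kcal/mol of that value eight times out of ten; the lower member stays the lower in 378 of 393 pairs that can be ranked; one reaction energy alone shifts by 18.1 kcal/mol in the median, at least double the 0.3 kcal/mol of a difference; the accuracy of the harmonic treatment is not what these counts test. Held against that rule, this pair's difference changes by 0.4 kcal/mol, within the rule's 0.7 kcal/mol; the ranking is the same both times: the methoxy member lies lower in electronic energy and in free energy.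

How often such an estimate holds was counted on some computed cases of the class; for further cases it may hold less often.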